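Start with what sits on the reacting atoms. In `C1CC1[N+:9](=[CH2:1])[O-:6]` the nitrogen N9 carries a cyclopropyl ring, a formal positive charge and the oxygen O6, which has the formal negative charge. N9 is also double-bonded to C1, a methylene end with two hydrogens and no other group. In `CN(C)/[CH:7]=[CH:4]/C#N` the double bond joins C7 and C4, each with one hydrogen. C7 bears the dimethylamino group and C4 bears the cyano group.

The reaction as drawn: `C1CC1[N+:9](=[CH2:1])[O-:6].CN(C)/[CH:7]=[CH:4]/C#N>>CN(C)[C@H:7]1[O:6][N:9](C2CC2)[CH2:1][C@@H:4]1C#N`.

As drawn, from left to right, this step is a 1,3-dipolar cycloaddition of a nitrone to an alkene.

Two bonds form: C1-C4 and O6-C7. C1-N9 and C4-C7, both drawn double on the left, each drops to a single bond. The drawn product `CN(C)[C@H:7]1[O:6][N:9](C2CC2)[CH2:1][C@@H:4]1C#N` holds a five-membered ring with its oxygen and nitrogen joined to each other, and the formal charges are gone. In that ring, C7 has the dimethylamino group and O6 on it, and C4 has the cyano group and C1 on it. N9 keeps its cyclopropyl ring. C7 and C4 are drawn as stereocentres.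

Two conventions for everything below. Energies are given in electronic energy at B3LYP-D3(BJ)/def2-SVP in the gas phase and a barrier is counted from the complex of the two partners, unless something else is named. By bond order is meant the Wiberg bond order in the IAO basis.

Now go along the path from the reactant end, watching the atom pairs C1 with C4 and O6 with C7: at 1% of the stretch of the path in which the bonds change, the electronic energy at B3LYP-D3(BJ)/def2-SVP in the gas phase is 7.7 kcal/mol above the complex of the two partners, with C1-C4 at 2.69 Å (bond order 0.05), O6-C7 at 2.52 Å (0.06).

Where does the transition state lie? The transition state is reached at 49% of the stretch of the path in which the bonds change.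

How high is it? The calculation gives a barrier of 20.0 kcal/mol at B3LYP-D3(BJ)/def2-SVP in the gas phase, in electronic energy, above the complex of the two partners. Right beside it stands a barrier of 21.3 kcal/mol at ωB97M-V/def2-TZVP//B3LYP-D3(BJ)/def2-SVP in the gas phase, in electronic energy, above the complex of the two partners.

How far have the two forming bonds come there on average? At the transition state the two forming bonds stand, on average, at 42% of their change in bond order; under 40% counts as early and over 60% as late, so it is central; the per cent of the stretch measures something else, the place on the way.

The path runs in one stage.

C7 and C4 keep their dimethylamino and cyano groups throughout. The next place to read is C1-C4 and O6-C7 once more: at 76% of the stretch of the path in which the bonds change, the electronic energy at B3LYP-D3(BJ)/def2-SVP in the gas phase is 10.0 kcal/mol above the complex of the two partners, with C1-C4 at 1.68 Å (bond order 0.83), O6-C7 at 1.89 Å (0.56).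

The point at 76% of that stretch is not the path's end: its energy stands 15.1 kcal/mol above the minimum at the product end of the path. The step comes out with a reaction energy of -5.1 kcal/mol at B3LYP-D3(BJ)/def2-SVP in the gas phase, in electronic energy, between the minima at the two ends of the path. With the geometries unchanged, a better level, ωB97M-V/def2-TZVP, gives this step a reaction energy of -14.2 kcal/mol.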